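`C/[N:1]=[CH:5]/[CH:9]=[CH:4]\[O:3][Si:6](C)(C)C(F)F>>C[N:1](/[CH:5]=[CH:9]\[CH:4]=[O:3])[Si:6](C)(C)C(F)F`

`C/[N:1]=[CH:5]/[CH:9]=[CH:4]\[O:3][Si:6](C)(C)C1CC1>>C[N:1](/[CH:5]=[CH:9]\[CH:4]=[O:3])[Si:6](C)(C)C1CC1`

One class holds both reactions shown: taken from left to right as drawn, either one is a 1,5-shift of a silyl group from oxygen to nitrogen.

The single change between the two structures is the group on Si6: difluoromethyl in the difluoromethyl member, cyclopropyl in the cyclopropyl member. The left-hand side of each reaction is an open chain: N1, which bears a methyl group, is doubly bonded to C5, C5 is singly bonded to C9, C9 is doubly bonded to C4, C4 is singly bonded to O3, and O3 carries Si6. The right-hand side is also an open chain, with an aldehyde at C4 and O3 on one end and, on the other, N1 bonded to its methyl group, C5 and Si6. The N1-Si6 bond is new on the right-hand side, and the O3-Si6 bond is gone. N1-C5 drops to a single bond, and C9-C4 drops to a single bond. C5-C9 rises to a double bond, and C4-O3 rises to a double bond. On both sides of both reactions the changed group sits directly on Si6, itself an atom whose bonds change.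

One definition serves both members: right-hand side less left-hand side, taken between the reactant and the product, each at its lowest located minimum; lower means further towards the negative; at 1.0 kcal/mol or less apart, two reaction energies are too close to call; neither kind of energy has structures of its own: structures and harmonic frequencies are those of B3LYP-D3(BJ)/def2-SVP; the reaction energies compared come from the single level B3LYP-D3(BJ)/def2-SVP, for the gas phase; each free energy is that of ideal gases at 1 atm and 298.15 K.

The difluoromethyl member's reaction energy in electronic energy amounts to 2.1 kcal/mol, the cyclopropyl member's to 1.1 kcal/mol; neither is named as the lower, since 1.0 kcal/mol is too close to call.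

Taken in free energy, the reaction energy is 2.4 kcal/mol in the difluoromethyl member's case and 4.4 kcal/mol in the cyclopropyl member's; the difluoromethyl member's reaction energy is the lower of the two, by 2.0 kcal/mol.

Subtracting the difluoromethyl member's reaction energy from the cyclopropyl member's gives the energy of a formal exchange: the cyclopropyl member's reaction forwards, the difluoromethyl member's backwards.

On going from electronic energy to free energy the reaction energy of the difluoromethyl member shifts by +0.3 kcal/mol, the one of the cyclopropyl member by +3.3 kcal/mol; the difference was -1.0 kcal/mol and becomes +2.0 kcal/mol: a change of 3.0 kcal/mol.

From 35 reactions of this class 32 pairs were formed and counted: a reaction energy shifts by 1.3 kcal/mol in the median, a difference by 0.2 kcal/mol (sizes only); eight in ten differences change by 0.6 kcal/mol at most; of 20 pairs with a lower member in electronic energy, that member is still the lower in free energy in 17, the other one in none, and the call is too close in 3; this pair was itself counted.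

If the pair is a new one of this class, the difference in electronic energy is kept as the estimate in free energy, with 0.6 kcal/mol either way covering eight cases out of ten; the lower member stays the lower in 17 of 20 pairs that can be ranked; single reaction energies are shifted at least twice as much, 1.3 kcal/mol against 0.2 kcal/mol in the median; agreement between the two settings is counted; the accuracy of the harmonic treatment is a separate matter.

This pair: a change of 3.0 kcal/mol in the difference, outside the 0.6 kcal/mol that covers eight pairs in ten; in electronic energy no lower member can be named, while in free energy the difluoromethyl member lies lower.

How often such an estimate holds was counted on some computed cases of the class; for further cases it may hold less often.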